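`Br[C:5]([CH:1]=[CH2:6])=[CH2:7].CCC(=O)/[CH:2]=[CH:4]/C`

Which number is "the barrier" of a step, when one saddle point seems to carry so many?

Start with the ring of six atoms in which the bonds change, C1, C5, C7, C4, C2 and C6, and read it off the drawn reaction, `Br[C:5]([CH:1]=[CH2:6])=[CH2:7].CCC(=O)/[CH:2]=[CH:4]/C>>CCC(=O)[C@H:2]1[CH2:6][CH:1]=[C:5](Br)[CH2:7][C@@H:4]1C`. The left-hand molecule carries bromine on C5; the other carries a propanoyl group on C2 and a methyl group on C4. Two bonds form: C6-C2 forms at one end of the ring, C7-C4 forms at the other. C1-C5 rises to a double bond. C6-C1 drops to a single bond, C5-C7 drops to a single bond, and C2-C4 drops to a single bond. A ring of six carbons closes, with bromine still on C5. The step drawn here, read from left to right, is a Diels-Alder reaction. The transition state has the exo shape, and the carbonyl group on C2 is s-cis.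

So what is open? How high does this saddle point stand above the two separated molecules? Which kind of energy is being quoted when somebody gives that height? And what happens to the height at another level of theory, on the same geometries?

To speak of height at all we need a convention: energies are given in electronic energy at ωB97M-V/def2-TZVP//B3LYP-D3(BJ)/def2-SVP in the gas phase and a barrier is counted from the separated molecules, unless something else is named. For this step the calculation gives a barrier of 18.1 kcal/mol above the separated molecules, in electronic energy at ωB97M-V/def2-TZVP//B3LYP-D3(BJ)/def2-SVP in the gas phase.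

Now go from one kind of energy to the next, beginning from that bare electronic figure. Zero-point energy is the vibrational energy that a molecule keeps even in its lowest vibrational state. Including it, the step shows a barrier of 20.1 kcal/mol above the separated molecules, in electronic energy with zero-point energy at ωB97M-V/def2-TZVP//B3LYP-D3(BJ)/def2-SVP in the gas phase. Enthalpy comes next, with a barrier of 19.4 kcal/mol above the separated molecules, in enthalpy at ωB97M-V/def2-TZVP//B3LYP-D3(BJ)/def2-SVP in the gas phase. Free energy brings a barrier of 33.3 kcal/mol above the separated molecules, in free energy (harmonic, 1 atm) at ωB97M-V/def2-TZVP//B3LYP-D3(BJ)/def2-SVP in the gas phase. Treating the low modes differently, the quoted figure becomes a barrier of 34.3 kcal/mol above the separated molecules, in free energy (low modes after Grimme, 1 atm) at ωB97M-V/def2-TZVP//B3LYP-D3(BJ)/def2-SVP in the gas phase. Then comes the standard state, which gives a barrier of 31.4 kcal/mol above the separated molecules, in free energy (harmonic, 1 M) at ωB97M-V/def2-TZVP//B3LYP-D3(BJ)/def2-SVP in the gas phase. With the low modes treated as above, the figure is a barrier of 32.4 kcal/mol above the separated molecules, in free energy (low modes after Grimme, 1 M) at ωB97M-V/def2-TZVP//B3LYP-D3(BJ)/def2-SVP in the gas phase. Every one of those figures belongs to the same saddle point.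

Now hold the geometries fixed and change the method. On the geometries optimised at B3LYP-D3(BJ)/def2-SVP, the saddle point's and those of the minima on both sides, the barrier in electronic energy above the separated molecules in the gas phase comes to 11.7 kcal/mol at B3LYP-D3(BJ)/def2-SVP, 14.9 kcal/mol at B3LYP-D3(BJ)/def2-TZVP, 17.1 kcal/mol at M06-2X/def2-TZVP, 12.2 kcal/mol at PBE0-D3(BJ)/def2-TZVP and 18.1 kcal/mol at ωB97M-V/def2-TZVP. Set each against the value from the method that made the geometries. Take the basis set first: going from B3LYP-D3(BJ)/def2-SVP to B3LYP-D3(BJ)/def2-TZVP//B3LYP-D3(BJ)/def2-SVP, in electronic energy in the gas phase, raises the barrier, counted from the separated molecules, by 3.2 kcal/mol. Then the functional changes as well, and going from B3LYP-D3(BJ)/def2-SVP to M06-2X/def2-TZVP//B3LYP-D3(BJ)/def2-SVP, in electronic energy in the gas phase, raises the barrier, counted from the separated molecules, by 5.4 kcal/mol. The remaining comparison runs the same way: going from B3LYP-D3(BJ)/def2-SVP to PBE0-D3(BJ)/def2-TZVP//B3LYP-D3(BJ)/def2-SVP, in electronic energy in the gas phase, moves the barrier, counted from the separated molecules, by 0.5 kcal/mol: the two values count as about the same.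

Where does the step lead? The step shows a reaction energy of -38.9 kcal/mol between the minima at the two ends of the path, in electronic energy at B3LYP-D3(BJ)/def2-SVP in the gas phase. The step has a reaction energy of -42.5 kcal/mol between the minima at the two ends of the path, in electronic energy at ωB97M-V/def2-TZVP//B3LYP-D3(BJ)/def2-SVP in the gas phase.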